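In `C/[C:2](c1ccc([N+](=O)[O-])cc1)=[S+:7]\[O-:4].CC(=O)[C:3]#[CH:1]>>CC(=O)[C:3]1=[CH:1][C@@:2](C)(c2ccc([N+](=O)[O-])cc2)[S:7][O:4]1` two bonds have to be made, C2-C1 and O4-C3, while C2-S7 drops to a single bond and C1-C3 drops to a double bond; nothing is broken outright.

The step drawn here, read from left to right, is a 1,3-dipolar cycloaddition of a sulfine (a thiocarbonyl oxide) to an alkyne. This sulfine has two forms, and this step starts from the one with the larger group on carbon across from the oxygen; its barrier and reaction energy count from that form alone.

Take the sulfine `C/[C:2](=[S+:7]\[O-:4])c1ccc([N+](=O)[O-])cc1` as a reagent on the shelf. Its carbon, C2, carries a methyl group and a phenyl ring with a nitro group para to C2, and a double bond runs from C2 to S7. S7 is drawn with a positive formal charge, and O4, its neighbour, with a negative one. The alkyne `[CH:1]#[C:3]C(C)=O` is a small molecule: C1 is the end carbon and carries a hydrogen, and C3 is the inner alkyne carbon and carries an acetyl group. The product `CC(=O)[C:3]1=[CH:1][C@@:2](C)(c2ccc([N+](=O)[O-])cc2)[S:7][O:4]1` is a five-membered ring of O4, C3, C1, C2 and S7, with no formal charge on S7 or O4. In that ring C2 is a stereocentre with four different neighbours: the methyl group, the nitrophenyl ring, C1 and S7. The product is drawn as one configuration at that centre. The acetyl group ends up on a ring carbon that also bears O4, and the hydrogen on C1 ends up on the ring carbon next to C2. S7 is left with two single bonds, one to C2 and one to O4.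

Every barrier here is an electronic energy at B3LYP-D3(BJ)/def2-SVP; a barrier is counted from the separated molecules; no structure was relaxed in a solvent model: each such model acts on the gas-phase geometries as they are. From the gas phase to a conductor-like polarizable continuum model of toluene this step's barrier goes from 8.8 kcal/mol to 10.3 kcal/mol; the shift with the change of medium is +1.5 kcal/mol. With 695 steps of this class counted, the median shift of the barrier is +1.7 kcal/mol; eight of ten lie between +0.9 kcal/mol and +2.3 kcal/mol; this step belongs to those counted and lies within that span. Where a further step of this class comes in, the barrier in the conductor-like model of toluene is estimated as the one in the gas phase plus 1.7 kcal/mol, in most cases within 0.8 kcal/mol (so far does the span reach from its median); that margin is on the change of medium alone. Carried out on this step, the rule gives 8.8 kcal/mol plus 1.7 kcal/mol, that is 10.5 kcal/mol; in the conductor-like model of toluene the calculation finds 10.3 kcal/mol; the gap, 0.2 kcal/mol, lies inside the margin; had nothing been added, 1.5 kcal/mol would lie between the two.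

How often such an estimate holds was counted on some computed cases of the class; for further cases it may hold less often.

The def2-SVP basis is too small for the bonds of oxidised sulfur. On the same geometries the more reliable ωB97M-V/def2-TZVP gives this step a gas-phase barrier of 18.4 kcal/mol.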